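The sulfide `C[S:3]Cc1ccco1` carries on its sulfur S3 a methyl group and a methylene group that ties it to a furan ring. The alkyl halide `C[CH2:4][Br:9]` has its carbon C4 bonded to a methyl group, to the bromine Br9 and to two hydrogens. The reaction as drawn is `C[S:3]Cc1ccco1.C[CH2:4][Br:9]>>C[S@+:3](Cc1ccco1)[CH2:4]C.[Br-:9]`. As drawn, from left to right, this step is a bimolecular alkylation of a sulfide by an alkyl halide to a sulfonium salt. Two bonds change: S3-C4 forms and C4-Br9 breaks. S3 ends with three carbon neighbours and a positive formal charge, and Br9 ends as the bromide ion.

The forecaster reasoned that S3 would attack C4 from the side opposite the bromine. It expected the new bond to form as the old one breaks, in a single passage. The forecaster thought that the furan-bearing substituent would lower the electron density on S3 slightly and raise the barrier a little. The methyl group on C4 should make the approach a bit harder. Bromide should be a good leaving group, and its charge should be well solvated in the polar medium. The forecaster reasoned that the new carbon-sulfur bond and the solvation of the ions would roughly compensate the loss of the carbon-bromine bond and the cost of separating charges. It expected a slight lean toward the products because the medium should stabilize both ions.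

How high is the saddle point? What follows is electronic energy at ωB97M-V/def2-TZVP on geometries from B3LYP-D3(BJ)/ma-def2-SVP (with p functions on hydrogen) in a conductor-like polarizable continuum model of acetonitrile wherever nothing else is named, with each barrier counted from the separated molecules; the geometries were optimised in that medium too. For this step the calculation finds a barrier of 18.3 kcal/mol in electronic energy above the separated molecules at ωB97M-V/def2-TZVP//B3LYP-D3(BJ)/ma-def2-SVP (with p functions on hydrogen) in a conductor-like polarizable continuum model of acetonitrile. The blind forecast of 23.0 kcal/mol for the barrier in electronic energy above the separated molecules at ωB97M-V/def2-TZVP//B3LYP-D3(BJ)/ma-def2-SVP (with p functions on hydrogen) in a conductor-like polarizable continuum model of acetonitrile was 4.7 kcal/mol too high.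

Zero-point energy is the vibrational energy that molecules keep even in their lowest state. With that term the saddle point comes to a barrier of 18.3 kcal/mol in electronic energy with zero-point energy above the separated molecules at ωB97M-V/def2-TZVP//B3LYP-D3(BJ)/ma-def2-SVP (with p functions on hydrogen) in a conductor-like polarizable continuum model of acetonitrile. Enthalpy is the next kind, with a barrier of 18.7 kcal/mol in enthalpy above the separated molecules at ωB97M-V/def2-TZVP//B3LYP-D3(BJ)/ma-def2-SVP (with p functions on hydrogen) in a conductor-like polarizable continuum model of acetonitrile. The harmonic treatment brings a barrier of 28.8 kcal/mol in free energy (harmonic, 1 atm) above the separated molecules at ωB97M-V/def2-TZVP//B3LYP-D3(BJ)/ma-def2-SVP (with p functions on hydrogen) in a conductor-like polarizable continuum model of acetonitrile. The treatment of the low modes after Grimme brings a barrier of 30.3 kcal/mol in free energy (low modes after Grimme, 1 atm) above the separated molecules at ωB97M-V/def2-TZVP//B3LYP-D3(BJ)/ma-def2-SVP (with p functions on hydrogen) in a conductor-like polarizable continuum model of acetonitrile. The other standard state then gives a barrier of 26.9 kcal/mol in free energy (harmonic, 1 M) above the separated molecules at ωB97M-V/def2-TZVP//B3LYP-D3(BJ)/ma-def2-SVP (with p functions on hydrogen) in a conductor-like polarizable continuum model of acetonitrile. For the low modes after Grimme, that standard state gives a barrier of 28.4 kcal/mol in free energy (low modes after Grimme, 1 M) above the separated molecules at ωB97M-V/def2-TZVP//B3LYP-D3(BJ)/ma-def2-SVP (with p functions on hydrogen) in a conductor-like polarizable continuum model of acetonitrile.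

The count can also start elsewhere. The two partners form a complex at the reactant end of the path, and that minimum is a starting point of its own. From that complex the climb comes out as a barrier of 22.4 kcal/mol in electronic energy above the complex of the two partners at ωB97M-V/def2-TZVP//B3LYP-D3(BJ)/ma-def2-SVP (with p functions on hydrogen) in a conductor-like polarizable continuum model of acetonitrile. The same complex serves as the zero for a barrier of 22.6 kcal/mol in free energy (harmonic, 1 atm) above the complex of the two partners at ωB97M-V/def2-TZVP//B3LYP-D3(BJ)/ma-def2-SVP (with p functions on hydrogen) in a conductor-like polarizable continuum model of acetonitrile. With the low modes after Grimme it serves as the zero for a barrier of 22.1 kcal/mol in free energy (low modes after Grimme, 1 atm) above the complex of the two partners at ωB97M-V/def2-TZVP//B3LYP-D3(BJ)/ma-def2-SVP (with p functions on hydrogen) in a conductor-like polarizable continuum model of acetonitrile.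

Last comes where the step leads. The step has a -5.7 kcal/mol reaction energy in electronic energy between the separate, relaxed molecules of the two sides at ωB97M-V/def2-TZVP//B3LYP-D3(BJ)/ma-def2-SVP (with p functions on hydrogen) in a conductor-like polarizable continuum model of acetonitrile. The blind forecast of -3.0 kcal/mol for the reaction energy in electronic energy between the separate, relaxed molecules of the two sides at ωB97M-V/def2-TZVP//B3LYP-D3(BJ)/ma-def2-SVP (with p functions on hydrogen) in a conductor-like polarizable continuum model of acetonitrile was 2.7 kcal/mol too high. The path has a -7.8 kcal/mol reaction energy in electronic energy between the minima at the two ends of the path at ωB97M-V/def2-TZVP//B3LYP-D3(BJ)/ma-def2-SVP (with p functions on hydrogen) in a conductor-like polarizable continuum model of acetonitrile. It also has a -7.9 kcal/mol reaction energy in electronic energy between the minima at the two ends of the path at B3LYP-D3(BJ)/ma-def2-SVP (with p functions on hydrogen) in a conductor-like polarizable continuum model of acetonitrile.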